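How far does the barrier of this step depend on the calculation behind it?

Begin with the drawing, `C[C:2](Cc1ccco1)=[O+:8][BH3-:7]>>C[C@H:2](Cc1ccco1)[O:8][BH2:7]`, and with what sits at the reacting atoms: C2 carries a methyl group and a methylene group, the methylene group ties it to a furan ring, and O8 links C2 to B7, which holds H7 and two further hydrogens. The step drawn here, read from left to right, is a hydride shift from boron to carbon in the Lewis adduct of a borane and a carbonyl compound.

Take the reactant atom by atom. C2 has three neighbours: the methyl carbon, the methylene carbon and O8, to which it is joined by a double bond. O8 bears a formal positive charge and B7 a formal negative charge, and these two cancel, leaving the molecule neutral as a whole. B7 has four neighbours: O8, H7 and the two further hydrogens. The furan ring is a five-membered ring with one oxygen, attached to the methylene group through the ring carbon next to that oxygen. None of its atoms carries a label, and it is drawn unchanged on both sides of the arrow.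

Now read across the arrow. H7 passes from B7 to C2: H7-C2 forms and B7-H7 breaks. C2-O8 drops to a single bond. B7 and O8 are joined by a single line on both sides.

The product has H7-C2 as its new bond. C2 now bears four different groups, and the drawing gives it a defined configuration. O8 and B7 carry no formal charge, and B7 keeps two hydrogens.

Counted from the reactant at its lowest located minimum: electronic energies, gas phase, geometries from B3LYP-D3(BJ)/def2-SVP throughout. -1.4 kcal/mol: by so much this step's barrier moves from B3LYP-D3(BJ)/def2-SVP, 16.8 kcal/mol, to B3LYP-D3(BJ)/def2-TZVP, 15.4 kcal/mol. The class's own record, 120 steps computed alike: a median move of -0.8 kcal/mol, eight of ten from -1.4 kcal/mol to -0.3 kcal/mol: this step lies at the lower edge of that span. What to allow for on a next step of this class computed alike: 0.6 kcal/mol around the barrier at B3LYP-D3(BJ)/def2-SVP with the class's median added, as in eight of ten or more of these steps. For this step too the sum came within the allowance: 16.0 kcal/mol, 0.6 kcal/mol from its barrier at B3LYP-D3(BJ)/def2-TZVP; taken as it is, the barrier at B3LYP-D3(BJ)/def2-SVP misses that at B3LYP-D3(BJ)/def2-TZVP by 1.4 kcal/mol; this step is one of the 120 steps counted.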